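Start with what sits at the reacting atoms in `CCOC(=O)[C:6](=[O:4])[CH2:3][Si:5](C)(C)C>>CCOC(=O)[C:6]([O:4][Si:5](C)(C)C)=[CH2:3]`. As drawn, from left to right, this step is a 1,3-shift of a silyl group from carbon to oxygen.

What do you have on the left? C6 is a ketone carbon, double-bonded to O4, and its other two neighbours are the carbonyl carbon of the ethyl ester group and the methylene carbon C3. The reactant is therefore an ethyl ester of an alpha-keto acid. And what sits on C3? It carries two hydrogens and Si5, and Si5 carries three methyl groups, a trimethylsilyl group. Read the chain from the silicon: Si5, C3, C6, O4. The two ends of that chain are the atoms of the new bond.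

What do you have on the right? The product is an ethyl acrylate with a trimethylsilyloxy group on its alpha carbon, C6, and C3 is a methylene end. Which bonds are new, and which are gone? Si5-O4 forms and Si5-C3 breaks: Si5 passes from C3 to O4, taking its three methyl groups with it. C6-O4 drops to a single bond, and C3-C6 rises to a double bond. O4 is now an ether oxygen between C6 and Si5.

The two levels differ in how the energy is computed, not in the structures: the geometries are those of B3LYP-D3(BJ)/def2-SVP; all energies are electronic energies in the gas phase; reaction energies are differences between the reactant and the product, each at its lowest located minimum. This step's reaction energy is -13.4 kcal/mol at B3LYP-D3(BJ)/def2-SVP and -14.3 kcal/mol at B3LYP-D3(BJ)/def2-TZVP; that is a shift of -0.9 kcal/mol. Among the 203 steps counted for this class, the same change of level shifts the reaction energy by -2.5 kcal/mol in the median, by -3.3 kcal/mol to -1.8 kcal/mol in eight of ten; this step, one of those counted, lies over that span. Given a further step of the class, its reaction energy at B3LYP-D3(BJ)/def2-SVP less 2.5 kcal/mol stands for the one at B3LYP-D3(BJ)/def2-TZVP, with a margin of 0.8 kcal/mol, that span's farthest reach from its median; the margin tells how well the one level can stand in for the other in this class, not how accurate either is. Worked on this step, -13.4 kcal/mol less 2.5 kcal/mol makes -15.9 kcal/mol, where B3LYP-D3(BJ)/def2-TZVP gives -14.3 kcal/mol, 1.6 kcal/mol away, outside the margin.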